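Let us put the reactant on the board, `O=C[C@@H:1]([C:4](=[O:7])[NH2:8])[CH3:2]`, and read it as drawn. C1 is a saturated carbon with four different neighbours: a hydrogen, the aldehyde group, the methyl carbon C2 and the amide carbon C4. C4 carries the carbonyl oxygen O7 and the nitrogen N8, and H8 is one of the two hydrogens on N8. On the product side we have methane, `[CH4:2]`, and a three-membered ring, `[H]/[N:8]=[C:4]1\[O:7][C@@H:1]1C=O`, made of C1, C4 and O7, with N8 now doubly bonded to C4 outside the ring.

Now the bonds that change. C2-C1 breaks and N8-H8 breaks. C2-H8 forms, which gives the methane, and C1-O7 forms, which gives the small ring. In the drawing C4-O7 drops to a single bond and C4-N8 rises to a double bond. If we trace the reacting atoms round, H8, N8, C4, O7, C1 and C2, we get a ring of six atoms at the transition state.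

What would one expect from the drawing alone? The forecaster reasoned that a methyl group on a saturated carbon is a poor leaving group. It thought that the bond from nitrogen to hydrogen is strong and that H8 would have to travel some way to reach C2. On those grounds, and with a high-energy small-ring product in mind, a very high barrier was expected. The forecaster argued that so costly a step should have a transition state close to the products, so a late one was expected. On the sequence, the forecaster pictured C2-C1 lengthening at the start, because that motion would create the methyl fragment able to take the hydrogen. The hydrogen transfer and the ring closure were expected to come in a second phase, so the path should run in two stages over one transition state.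

Now we walk along the path. Some conventions for what we write down: bond orders are Wiberg bond orders in the IAO basis and charges are IAO charges, and the level is B3LYP-D3(BJ)/def2-SVP in the gas phase and the energies are given in electronic energy, unless something else is named; a barrier is counted from the minimum at the reactant end of the path.

How high is the top? The calculation gives a 102.3 kcal/mol barrier in electronic energy above the minimum at the reactant end of the path at B3LYP-D3(BJ)/def2-SVP in the gas phase, and beside it a 105.8 kcal/mol barrier in electronic energy above the minimum at the reactant end of the path at ωB97M-V/def2-TZVP//B3LYP-D3(BJ)/def2-SVP in the gas phase. On the height: the blind forecast of 90.0 kcal/mol for the barrier in electronic energy above the minimum at the reactant end of the path at B3LYP-D3(BJ)/def2-SVP in the gas phase came out 12.3 kcal/mol too low.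

Where does that top sit among the bond changes? The calculation says that the transition state comes at 34% of the stretch of the path in which the bonds change. On its position: the blind forecast that the transition state would be late does not hold: judged by how far the bond changes have come, the transition state is central.

Let us look at the molecule a little beyond the top, with an eye on where H8 stands between N8 and C2, and on the distance from O7 to C1: at 49% of the stretch of the path in which the bonds change the electronic energy at B3LYP-D3(BJ)/def2-SVP in the gas phase is 99.3 kcal/mol above the minimum at the reactant end of the path, with C2-H8 at 1.12 Å (bond order 0.79), C1-O7 at 2.08 Å (0.41), N8-H8 at 1.82 Å (0.09), C2-C1 at 2.21 Å (0.22).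

Do the bonds go as one group? For the hydrogen, along the path N8-H8 and C2-H8 change together. For the ring closure, along the path C2-C1 changes before C1-O7. On the forecaster's sequence: the blind forecast that C2-C1 would change before N8-H8 along the path is one that the bond orders a little beyond the top lean against: they put N8-H8 ahead at that point, though the two bonds do not differ by enough on every measure for a firm call. On the shape of the path: the forecast that the path would run in two stages does not hold: the path runs in one stage.

What remains to look at is the end of the stretch, where the methane is leaving and O7 is settling onto C1: at 95% of the stretch of the path in which the bonds change the electronic energy at B3LYP-D3(BJ)/def2-SVP in the gas phase is 78.5 kcal/mol above the minimum at the reactant end of the path, with C2-H8 at 1.09 Å (bond order 0.93), C1-O7 at 1.75 Å (0.73), N8-H8 at 2.08 Å (0.03), C2-C1 at 2.64 Å (0.03).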